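We begin at the reactant end of the path, with the open molecule on the board and the arrow beside it: `CC(C)Oc1cc[n:4][c:7]([N:6]=[N+:9]=[N-:1])c1>>CC(C)Oc1cc[n:4]2[c:7](c1)[n:6][n:9][n:1]2`. As drawn, from left to right, this step is an azide-tetrazole ring closure.

Let us read the left side slowly. There is a six-membered ring with one ring nitrogen, N4. Next to N4 stands the ring carbon C7, and C7 carries a chain of three nitrogens, N6, N9 and N1, with N1 at the free end. As drawn, N9 bears a positive formal charge and N1 a negative one. An isopropoxy group sits on another ring carbon, and one ring carbon lies between that position and C7. None of the bonds on our list touches the isopropoxy group, so we can leave it aside.

Now the right side. The chain has bent back in the drawing and N1 is bonded to N4, so N4-N1 is the new bond that forms. The drawn product has a second ring. Count its atoms: five, of which four are nitrogen and one is carbon. That ring shares an edge with the six-membered ring, and no atom of the drawn product carries a formal charge. C7-N6 and N9-N1 stand on both sides of the arrow, and the calculation counts them among the bonds that change.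

So three questions go on the board. How high is the climb from the open molecule? Where on the path does the transition state lie? In how many stages do the bonds change?

We need a convention for heights: barriers are counted from the minimum at the reactant end of the path; unless something else is named they are given in electronic energy, in the gas phase, at B3LYP-D3(BJ)/def2-SVP. We need one for bonds too: by bond order is meant the Wiberg bond order in the IAO basis.

Let us put a finger on the pair N4 and N1, the two atoms that end up joined, and read off where they stand. At 3% of the stretch of the path in which the bonds change the electronic energy at B3LYP-D3(BJ)/def2-SVP in the gas phase is 14.0 kcal/mol above the minimum at the reactant end of the path, with N4-N1 at 2.44 Å (bond order 0.09).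

Next we go to the top of the climb. The saddle point carries a 20.0 kcal/mol barrier in electronic energy above the minimum at the reactant end of the path at B3LYP-D3(BJ)/def2-SVP in the gas phase. Right beside it we set a 19.5 kcal/mol barrier in electronic energy above the minimum at the reactant end of the path at ωB97M-V/def2-TZVP//B3LYP-D3(BJ)/def2-SVP in the gas phase.

Where is that saddle point on the path? The transition state lies at 47% of the stretch of the path in which the bonds change. Judged by how far the bond changes have come, the transition state is early.

And the new bond itself, where does it reach its midpoint? N4-N1 is half changed at 60% of the stretch of the path in which the bonds change.

Now the question of stages. Along the path the bonds change in one stage.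

Past the saddle point, we return to the same pair of atoms, N4 and N1, and read them once more. At 98% of the stretch of the path in which the bonds change the electronic energy at B3LYP-D3(BJ)/def2-SVP in the gas phase is 5.4 kcal/mol above the minimum at the reactant end of the path, with N4-N1 at 1.44 Å (bond order 1.08). The point at 98% of that stretch is not the path's end: its energy stands 4.0 kcal/mol above the minimum at the product end of the path. The calculation finds a reaction energy in electronic energy between the minima at the two ends of the path at B3LYP-D3(BJ)/def2-SVP in the gas phase that comes to 1.4 kcal/mol. On the same geometries the more reliable ωB97M-V/def2-TZVP gives this step a reaction energy of -4.3 kcal/mol. In electronic energy the step is therefore downhill, not uphill.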